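Acetic acid, `CC(=O)O`, has a methyl group and a hydroxyl group on its carbonyl carbon. The second molecule, `[H]/N=C/NC`, is a formamidine: its carbon carries one hydrogen, a double bond to an imine nitrogen that bears a hydrogen, and a single bond to a nitrogen that bears a methyl group and a hydrogen. The step as drawn is `C[C:1](O)=[O:3].[H]/N=[CH:6]/[NH:5]C>>[H]/N=[CH:6]/[O:3][C:1](C)(O)[NH:5]C`. What is called its class here: steps of two public data sets, computed anew, whose bonds form, break and change in order between the same elements and in the same pattern as this one's.

The labels keep track of the atoms. C1 is the carbonyl carbon of the acid and O3 its carbonyl oxygen; C6 is the formamidine carbon and N5 its methyl-bearing nitrogen. The hydroxyl group of the acid and the imine nitrogen take no part in the bond changes as drawn. Two bonds form and one breaks. N5 attaches to C1 in a new N5-C1 bond, and O3 attaches to C6 in a new C6-O3 bond. The N5-C6 bond is lost, and C1-O3 drops to a single bond. No hydrogen changes its atom anywhere in the step. At the saddle point the reacting atoms form a ring of four atoms: C1, O3, C6 and N5.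

In the product, C1 has four single bonds, to its methyl group, its hydroxyl group, O3 and N5. C6 now bears O3 in place of N5, and O3 links C1 to C6.

Both barriers are electronic energies in the gas phase, counted from the separated molecules, on geometries from B3LYP-D3(BJ)/def2-SVP. This step's barrier is 56.1 kcal/mol at B3LYP/def2-SVP and 50.6 kcal/mol at B3LYP-D3(BJ)/def2-SVP: it moves by -5.5 kcal/mol. That move has a median of -5.4 kcal/mol in its class (121 steps computed alike) and runs from -7.3 kcal/mol to -4.1 kcal/mol in eight of ten: this step lies inside that span. Add the class's median to a barrier at B3LYP/def2-SVP: in eight of ten or more of these steps the sum lay within 1.9 kcal/mol of the barrier at B3LYP-D3(BJ)/def2-SVP; on a next step of the class allow for as much. For this step too the sum came within the allowance: 50.7 kcal/mol, 0.1 kcal/mol from its barrier at B3LYP-D3(BJ)/def2-SVP; without the median added the miss is 5.5 kcal/mol; this step is itself among the 121 steps counted.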